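`CC[C:6]#[N+:3][CH2-:2].C[C:1]#[C:4]c1ccccn1`

Study notes, for later. C6 carries an ethyl group and is triple-bonded to N3, and N3 also holds the bare methylene end C2. N3 bears the formal plus charge, C2 the formal minus. On the alkyne, C1 carries a methyl group and C4 carries a pyridyl ring. The reaction as drawn: `CC[C:6]#[N+:3][CH2-:2].C[C:1]#[C:4]c1ccccn1>>CC[C:6]1=[N:3][CH2:2][C:1](C)=[C:4]1c1ccccn1`. The step drawn here, read from left to right, is a 1,3-dipolar cycloaddition of a nitrile ylide to an alkyne. Two bonds form, C6-C4 and C2-C1, and the ring that closes in the product has five atoms: C6, N3, C2, C1 and C4.

From the structures the forecaster expected C2 to act as the nucleophilic end of the dipole and C6 as the electrophilic end, which is probably mistaken: in a simple nitrile ylide the nucleophilic end is usually the nitrile carbon, here C6. The forecaster reasoned that the ring would polarise the triple bond and make C1 the electrophilic alkyne carbon. On the forecaster's view of the dipole, that pairing should match nucleophile to electrophile at both ends. The forecaster expected a low barrier, since it thought nitrile ylides very reactive dipoles with a small frontier-orbital gap to a conjugated alkyne. It thought the methyl group on C1 and the turning pyridyl ring would add only minor costs. The forecaster reasoned that two pi bonds would become two new carbon-carbon single bonds. It judged those new bonds to be strong, and it expected a strongly downhill step.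

Time for energies. What follows is electronic energy at ωB97M-V/def2-TZVP on geometries from B3LYP-D3(BJ)/def2-SVP in the gas phase, with each barrier counted from the separated molecules, wherever nothing else is named. For the climb itself, the calculation gives a 7.3 kcal/mol barrier at ωB97M-V/def2-TZVP//B3LYP-D3(BJ)/def2-SVP in the gas phase, in electronic energy, above the separated molecules. The blind forecast of 8.0 kcal/mol for the barrier in electronic energy above the separated molecules at ωB97M-V/def2-TZVP//B3LYP-D3(BJ)/def2-SVP in the gas phase proved 0.7 kcal/mol too high, which counts as a hit.

Now the kinds of energy, one at a time. Zero-point energy is the vibrational energy a molecule retains even in its lowest state. Counting it, the step has an 8.1 kcal/mol barrier at ωB97M-V/def2-TZVP//B3LYP-D3(BJ)/def2-SVP in the gas phase, in electronic energy with zero-point energy, above the separated molecules. At B3LYP-D3(BJ)/def2-SVP in the gas phase, electronic energy with zero-point energy in place of electronic energy moves the barrier, counted from the separated molecules, by 0.8 kcal/mol: the two values count as about the same. Enthalpy is next, with a 7.8 kcal/mol barrier at ωB97M-V/def2-TZVP//B3LYP-D3(BJ)/def2-SVP in the gas phase, in enthalpy, above the separated molecules. At B3LYP-D3(BJ)/def2-SVP in the gas phase, enthalpy in place of electronic energy moves the barrier, counted from the separated molecules, by 0.5 kcal/mol: the two values count as about the same. Free energy comes next, with a 20.5 kcal/mol barrier at ωB97M-V/def2-TZVP//B3LYP-D3(BJ)/def2-SVP in the gas phase, in free energy (harmonic, 1 atm), above the separated molecules. At B3LYP-D3(BJ)/def2-SVP in the gas phase, free energy (harmonic, 1 atm) in place of electronic energy raises the barrier, counted from the separated molecules, by 13.2 kcal/mol. Handling the low modes after Grimme gives a 21.3 kcal/mol barrier at ωB97M-V/def2-TZVP//B3LYP-D3(BJ)/def2-SVP in the gas phase, in free energy (low modes after Grimme, 1 atm), above the separated molecules. Then the standard state: the harmonic treatment comes to an 18.6 kcal/mol barrier at ωB97M-V/def2-TZVP//B3LYP-D3(BJ)/def2-SVP in the gas phase, in free energy (harmonic, 1 M), above the separated molecules. The low-mode treatment on that standard state comes to a 19.4 kcal/mol barrier at ωB97M-V/def2-TZVP//B3LYP-D3(BJ)/def2-SVP in the gas phase, in free energy (low modes after Grimme, 1 M), above the separated molecules.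

Now where the step leads. The path ends with a -92.0 kcal/mol reaction energy at ωB97M-V/def2-TZVP//B3LYP-D3(BJ)/def2-SVP in the gas phase, in electronic energy, between the minima at the two ends of the path. The same two minima show a -85.1 kcal/mol reaction energy at B3LYP-D3(BJ)/def2-SVP in the gas phase, in electronic energy, between the minima at the two ends of the path. The separated molecules show a -96.9 kcal/mol reaction energy at ωB97M-V/def2-TZVP//B3LYP-D3(BJ)/def2-SVP in the gas phase, in electronic energy, between the separate, relaxed molecules of the two sides. The blind forecast of -82.0 kcal/mol for the reaction energy in electronic energy between the separate, relaxed molecules of the two sides at ωB97M-V/def2-TZVP//B3LYP-D3(BJ)/def2-SVP in the gas phase proved 14.9 kcal/mol too high.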